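Which groups sit on or next to the reacting atoms of `C[C:9]#[N+:1][N-:5][C:8](F)=[C:6](C)[CH3:2]>>C/[CH:9]=[N:1]/[N:5]=[C:8](/F)[C:6](C)=[CH2:2]`? C9 carries a methyl group, C6 carries a methyl group beside C2, and C8, between C6 and N5, carries fluorine.

The step drawn here, read from left to right, is a [1,6] shift of hydrogen from a methyl group, cis to the dipole on the far carbon of the vinyl group, to the nitrile carbon of an N-vinyl nitrile imine, giving an azine. This shift is one of two rival steps of this nitrile imine, and this calculation does not show it to beat the other, ring closure to a 4H-pyrazole; with fluorine on its inner carbon the product has an azine's skeleton, but strictly it is a hydrazonoyl fluoride.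

Which atoms does the hydrogen link? H2 leaves C2 and passes to C9: the H2-C2 bond breaks and the H2-C9 bond forms. C9 ends up bearing the former H2, its methyl group and N1.

What becomes of the atoms between those two carbons? C2-C6 rises to a double bond, and C2 becomes a methylene end. C6-C8 drops to a single bond. C8-N5 rises to a double bond. N1-C9, a triple bond in the reactant, is a double bond in the product. N1 and N5 bear formal charges in the reactant and none in the product.

Nothing was optimised in a solvent model: the gas-phase geometries are kept, and the energy in such a model is computed on them as they are; a barrier is counted from the reactant at its lowest located minimum; barriers are told in electronic energy, at B3LYP-D3(BJ)/def2-SVP. In the gas phase this step's barrier is 24.7 kcal/mol; in a conductor-like polarizable continuum model of toluene it is 23.8 kcal/mol; that makes a shift of -0.9 kcal/mol. In the class as counted, 99 steps, the median of the shifts is -0.3 kcal/mol, and -0.5 kcal/mol to -0.1 kcal/mol is the span of eight in ten; this step is not one of the counted; it lies below that span. Should a further step of the class come up, the barrier in the conductor-like model of toluene is estimated as the one in the gas phase less 0.3 kcal/mol; the margin that goes with the estimate is 0.2 kcal/mol (so far does the span reach from its median); the margin is as wide as the shift scatters in the class and says nothing of a model's accuracy; the margin of this class is larger than half of its median shift (0.2 kcal/mol against 0.3 kcal/mol): in eight of ten counted steps the barrier shifts the same way, by -0.5 kcal/mol at one end and -0.1 kcal/mol at the other, so the class gives the direction and not the size. On the present step 24.7 kcal/mol less 0.3 kcal/mol comes out at 24.4 kcal/mol; the calculation in the conductor-like model of toluene gives 23.8 kcal/mol; the two lie 0.6 kcal/mol apart, outside the margin; without the 0.3 kcal/mol of the rule the gap is 0.9 kcal/mol.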